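Take the step as drawn: `c1(C(C)=O)cccc([c:3]1[O-:4])C(=O)Nc1n[nH]nn1.C[CH2:8][Br:7]>>c1c([c:3](c(cc1)C(=O)C)[O:4][CH2:8]C)C(Nc1nn[nH]n1)=O.[Br-:7]`. On C3 of the benzene ring sits O4, which bears the negative charge. The two ring carbons next to C3 carry an acetyl group and an amide group whose nitrogen holds a tetrazole ring. C8 is a methylene carbon with a methyl group on one side and Br7 on the other. Two bonds must change: O4-C8 forms and C8-Br7 breaks. As drawn, the step is a halide displacement at carbon by an aryloxide.

What has to be known before anyone quotes a barrier for this step? How high is the saddle point, in which kind of energy, and counted from what? Before any number, a convention: values are gas-phase electronic energy, counted from the isolated molecules, save where noted. Behind the energies and coordinates stands OrbMol v2, a neural network potential. The calculation gives the step a barrier of 14.5 kcal/mol, in electronic energy, above the isolated molecules. The barrier belongs to one starting conformer.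

Is bare electronic energy all a sceptic needs to ask about? The next kind on hand is free energy, and its low modes need a definition. In the treatment after Grimme, each vibration's entropy lies between that of a harmonic oscillator and that of a free rotor, closer to the rotor the softer the vibration, while zero-point energy and enthalpy stay harmonic. The step then shows a barrier of 27.5 kcal/mol, in free energy (1 atm, 298 K, low modes after Grimme), above the separated molecules. In free energy, the barrier from the isolated molecules stands 13.0 kcal/mol above its value in electronic energy.

The zero is a choice too. Where else can it lie for two partners? The calculation's answer is a barrier of 23.4 kcal/mol, in electronic energy, above the complex of the two partners. How far apart do the two zeros lie? Counting from the complex of the two partners instead of the separate molecules adds 8.9 kcal/mol to the electronic barrier. And what does free energy say on that same zero? It comes out as a barrier of 24.1 kcal/mol, in free energy, above the complex of both partners. The potential approximates ωB97M-V/def2-TZVPD.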